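`O=[c:9]1[o:6][n:8][c:5](-[c:3]2cccc(C3CCC3)c2)[o:7]1`

On the drawn reactant, C5 carries a phenyl ring through C3, and that phenyl ring bears a cyclobutyl group at the position meta to C3. The neighbours of C5 in its own ring are N8 and O7, and C9 carries a carbonyl oxygen outside the ring, between O6 and O7. The reaction as drawn is `O=[c:9]1[o:6][n:8][c:5](-[c:3]2cccc(C3CCC3)c2)[o:7]1>>O=[C:9]=[O:6].c1cc(C2CCC2)c[c:3]([N:8]=[C:5]=[O:7])c1`. As drawn, from left to right, this step is a loss of carbon dioxide from a dioxazolone to an isocyanate (the Lossen type).

The reactant is one molecule with a five-membered ring made of C9, O6, N8, C5 and O7. N8 is bonded to O6 and C5 and carries no substituent, while C5 is the ring atom that bears a carbon group. The four-membered ring of the cyclobutyl group lies outside the labelled atoms, and none of its bonds stands among those that change. Three bonds break: C3-C5, N8-O6 and C9-O7. The last two of these lie in the five-membered ring, so that ring opens at two places and the reactant falls into two molecules. One bond forms, C3-N8, and the phenyl ring changes its point of attachment from C5 to N8. C5-O7 rises to a double bond, and O6-C9 rises to a double bond. The new carbon dioxide consists of C9 with O6 and the former carbonyl oxygen. In the new isocyanate, N8 bears the phenyl ring through C3, and C5 bears O7 as a terminal oxygen; the carbon-nitrogen double bond of the ring stands in reactant and product alike.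

On geometries from B3LYP-D3(BJ)/def2-SVP throughout: electronic energies in the gas phase, with barriers from the reactant at its lowest located minimum. At B3LYP-D3(BJ)/def2-SVP this step's barrier is 42.2 kcal/mol, at B3LYP-D3(BJ)/def2-TZVP 37.7 kcal/mol: a move by -4.5 kcal/mol. For that change the class's median is -3.9 kcal/mol over 132 steps computed alike; eight of ten lie between -4.5 kcal/mol and -3.1 kcal/mol; this step lies at the lower edge of that span. For a next step of this class computed alike: add the class's median to the barrier at B3LYP-D3(BJ)/def2-SVP and allow for 0.8 kcal/mol: so near the sum came to the barrier at B3LYP-D3(BJ)/def2-TZVP in eight of ten or more of these steps. Tried on this step: 38.3 kcal/mol expected, 37.7 kcal/mol found at B3LYP-D3(BJ)/def2-TZVP: off by 0.6 kcal/mol, inside the allowance. This step's barrier is better taken from ωB97M-V/def2-TZVP, which on the same geometries gives 45.1 kcal/mol.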